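A forecaster of this step could see the structures, the bonds that change, the level, the medium and what was asked, and it could see no number from the calculation. The step as drawn is `C/[CH:3]=[CH:7]/[CH:4]=[O:5].C[C:1](C)=[CH:2]c1ccco1>>C[C@H:3]1[CH:7]=[CH:4][O:5][C:1](C)(C)[C@@H:2]1c1ccco1`. The step drawn here, read from left to right, is a hetero-Diels-Alder reaction of a heterodiene with an alkene. Partner A is `C/[CH:3]=[CH:7]/[CH:4]=[O:5]`, which bears C3, C4, O5 and C7, and partner B is `C[C:1](C)=[CH:2]c1ccco1`, which bears C1 and C2. In the drawing, C1 and C2 are joined by a double bond, as are C3 and C7, and also C4 and O5. C3 carries a methyl group, C1 carries two, and C2 carries a furan ring. O5 is the carbonyl oxygen of partner A. C3-C2 and O5-C1 are the two bonds that form, and the product holds a ring of six atoms: C1, C2, C3, C7, C4 and O5. Along the way C3-C7, C4-O5 and C2-C1 each drop to a single bond, and C7-C4 rises to a double bond.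

Partner A was expected to be electron-poor, with its most electrophilic position at C3. Partner B was expected to be electron-rich, and the forecaster supposed that the furyl group should push electron density onto C2 (probably a mistake, since this group donates mainly to the far alkene carbon, C1) while C1 could carry positive charge well. The forecaster reasoned that C3-C2 should therefore form first and that O5-C1 should lag far behind. The forecaster pictured C1 as a developing cation stabilised by its two methyl groups, and it reasoned that O5 would only be beginning to capture that centre. The forecaster concluded that C3-C2 would be a reasonably advanced bond at the transition state, while O5-C1 would stay long. The forecaster judged that a transition state with one bond well along and the other scarcely started would be central overall. The forecaster reasoned that the barrier should be that of a thermal reaction with no catalyst, between an unactivated partner A and a merely moderately electron-rich partner B.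

In the calculation the reacting atoms form a ring of six atoms at an exo transition state. Along the path the bonds change in one stage. The optimised saddle point has a C3-C2 distance of 2.11 Å at the transition state. The forecast of 2.08 Å for C3-C2 came out 0.03 Å too short, which counts as a hit. On the oxygen side the same structure has an O5-C1 distance of 2.05 Å. The forecast of 2.75 Å for O5-C1 came out 0.70 Å too long. The closed ring has a C3-C2 distance of 1.55 Å at the product end of the path and an O5-C1 distance of 1.45 Å.

The next question is how far each bond has come, and the charges are IAO charges and the bond orders are of Wiberg's kind, in the IAO basis, at B3LYP-D3(BJ)/def2-SVP. The two new links show a C3-C2 bond order of 0.44 at the transition state and an O5-C1 bond order of 0.34. Within the chain of partner A the saddle point has a C3-C7 bond order of 1.36, a C7-C4 bond order of 1.42 and a C4-O5 bond order of 1.45. Partner B has a C2-C1 bond order of 1.32. C3-C2 stands at 46% of its change in bond order, and O5-C1 stands at 37% of its change in bond order. The two forming bonds have made 42% of their change in bond order on average, with a synchronicity of 0.90 at the transition state. On the look of the saddle point, the blind forecast that the transition state would be central holds: this is a central transition state.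

The frontier orbitals of the two partners include the HOMO of partner B at -5.5 eV at B3LYP-D3(BJ)/def2-SVP and the LUMO of partner A at -1.8 eV at B3LYP-D3(BJ)/def2-SVP. The other pair is the HOMO of partner A at -6.9 eV at B3LYP-D3(BJ)/def2-SVP and the LUMO of partner B at -0.7 eV at B3LYP-D3(BJ)/def2-SVP. The gap from the HOMO of partner B to the LUMO of partner A at B3LYP-D3(BJ)/def2-SVP, 3.7 eV, is smaller than the gap from the HOMO of partner A to the LUMO of partner B at B3LYP-D3(BJ)/def2-SVP, 6.2 eV. Across the forming ring, partner A has taken up 0.18 e of charge at the transition state, and partner B has given up 0.18 e of charge at the transition state.

The energies remain, and unless something else is named, an energy here is an electronic energy at ωB97X-D/def2-TZVP on geometries from B3LYP-D3(BJ)/def2-SVP in the gas phase and a barrier is counted from the complex of the two partners. Over the whole step the calculation arrives at a -21.8 kcal/mol reaction energy between the minima at the two ends of the path, in electronic energy at ωB97X-D/def2-TZVP//B3LYP-D3(BJ)/def2-SVP in the gas phase. The cost of reaching the saddle point comes apart into the two partners and their contact. The 19.8 kcal/mol of electronic energy to distort partner A, the 18.4 kcal/mol of electronic energy to distort partner B and the electronic interaction energy of -19.3 kcal/mol between them add up to the barrier of 18.9 kcal/mol in electronic energy above the separated molecules at B3LYP-D3(BJ)/def2-SVP in the gas phase. On its way to the product the step has to pass a 31.6 kcal/mol barrier above the complex of the two partners, in electronic energy at ωB97X-D/def2-TZVP//B3LYP-D3(BJ)/def2-SVP in the gas phase. The blind forecast of 23.0 kcal/mol for the barrier in electronic energy above the complex of the two partners at ωB97X-D/def2-TZVP//B3LYP-D3(BJ)/def2-SVP in the gas phase came out 8.6 kcal/mol too low.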